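Let us put the two reactants on the board, `[H]/N=[CH:3]\[CH2:8]C1(C)CO1` and `C[OH:1]`, and beside them the products, `[H]/N=[CH:3]\[O:1]C` and `CC1([CH3:8])CO1`. The forecaster thought at once of a four-centre exchange of sigma bonds. It reasoned that the atoms O1, C3, C8 and H1 would have to close a tight ring of four. To the forecaster, cutting an unactivated carbon-carbon single bond in such a ring should be costly in itself.

Reading the drawing for ourselves, we see what has to change. C3-O1 forms and C8-H1 forms. H1-O1 breaks and C8-C3 breaks. The three-membered ring with its oxygen stands unchanged on both sides of the arrow, and so does the carbon-nitrogen double bond.

The forecaster argued that C8 would be a poor leaving group, since it saw nothing on that carbon able to steady a developing negative charge. It thought that the neighbouring three-membered ring would help only weakly. The forecaster judged that C3 should ease matters somewhat, because the imine carbon could take up the lone pair of O1 with nitrogen taking up charge. It reasoned that no second molecule would be there to relay the proton, so that H1 would have to be handed over in a tight geometry. The forecaster concluded that the barrier should be high. It expected the count from the separate reactants to take a little off that barrier.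

On the look of the saddle point, the forecaster reasoned from the balance of bonds. It thought that the new carbon-oxygen and carbon-hydrogen bonds would about pay for the two that are lost, so that the two sides should lie close in energy. The forecaster inferred that the transition state would be central. It pictured O1 as fairly close to C3, and it expected C8-C3 to be markedly stretched. In the forecaster's view both bonds would be partial to a like degree.

The RGD1 data set reports no path followed from this saddle point at a DFT level; it assigned the saddle point to this reaction with a trained classifier. The saddle point and the energies are the set's: electronic energies at B3LYP-D3/TZVP in the gas phase, each side as the set optimised it, each molecule on its own. Ours, at B3LYP-D3(BJ)/def2-SVP on the set's geometries, are the bond orders (Wiberg, IAO basis) and the IAO charges.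

We turn to the geometry of the ring of four reacting atoms. For the new bond to oxygen the optimised structure has a C3-O1 distance of 1.82 Å at the transition state. On that length, the forecast of 1.75 Å for C3-O1 was 0.07 Å too short, which counts as a hit. The carbon-carbon bond comes next on the board, and here we find a C8-C3 distance of 2.28 Å. The forecast of 2.05 Å for C8-C3 was 0.23 Å too short. The hydrogen is placed by an H1-O1 distance of 1.10 Å and a C8-H1 distance of 1.57 Å.

How far has each bond changed in this one picture? On the two bonds at C3: C3-O1 has made 44% of its change in bond order, and C8-C3 has made 70% of its change in bond order. These two bonds are less alike than the forecaster expected, with C8-C3 further along in its change. On the two bonds at H1: H1-O1 has made 40% of its change in bond order, and C8-H1 has made 29% of its change in bond order. The bond orders of the two forming bonds can be set side by side: the bond order of C8-H1 at the transition state, 0.27, is smaller than that of C3-O1, 0.46. For the two breaking bonds, the bond order of H1-O1 at the transition state, 0.53, is larger than that of C8-C3, 0.30. Over the whole ring, the four forming and breaking bonds have made 45% of their change in bond order on average at the transition state. As to where that puts the saddle point, the blind forecast that the transition state would be central holds: this is a central transition state.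

Now the energies. Between the two sides the calculation finds a reaction energy that comes to -6.7 kcal/mol. At this level the reaction is more downhill than the near balance that the forecaster expected. For the way back we write down a reverse barrier above the separate products that comes to 80.8 kcal/mol. In the forward direction the saddle point stands at a barrier of 74.0 kcal/mol above the separate reactants. Concerning this height, the blind forecast of 78.0 kcal/mol for the barrier was 4.0 kcal/mol too high.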